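Question: for the step `COC(OC)[CH2:1][C:2]Cl>>COC(OC)/[CH:1]=[CH:2]/Cl`, which bonds between the named atoms change, what sits at the reacting atoms, and how high is the barrier?

The bond H1-C2 has to be made, the bond H1-C1 has to be broken, and C1-C2 rises to a double bond. As drawn, from left to right, this step is a 1,2-shift of hydrogen in a singlet carbene.

The reactant, `COC([CH2:1][C:2]Cl)OC`, is an open chain with no ring, uncharged as drawn, and it holds five carbon atoms, two oxygen atoms and one chlorine atom. Its C2 is the carbene carbon: as drawn it has two neighbours, the chlorine atom and C1, and it carries no hydrogen. C1 is a methylene carbon: it bears H1, a second hydrogen and a dimethoxymethyl group, whose central carbon holds two methoxy groups and one hydrogen of its own. H1 starts on C1, the neighbour of the carbene carbon, and ends on C2. The reacting atoms are C1, C2 and H1. The chlorine atom stays on C2, and the second hydrogen and the dimethoxymethyl group stay on C1; the two methoxy groups stand outside the list of changing bonds.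

The product, `COC(/[CH:1]=[CH:2]/Cl)OC`, is an isomer of the reactant, again uncharged as drawn. New in it are the double bond between C1 and C2 and the bond from C2 to H1, so that C2 now bears the chlorine atom and the former H1, and C1 bears one hydrogen and the dimethoxymethyl group. As drawn, the chlorine atom and the dimethoxymethyl group stand on opposite sides of that double bond.

Barriers from the reactant at its lowest located minimum, in electronic energy, in the gas phase, on geometries optimised at B3LYP-D3(BJ)/def2-SVP. At B3LYP-D3(BJ)/def2-SVP this step's barrier is 12.5 kcal/mol, at B3LYP-D3(BJ)/def2-TZVP 13.0 kcal/mol: a move by +0.5 kcal/mol. Among the 117 steps of its class computed alike the median move is +1.0 kcal/mol; between +0.3 kcal/mol and +1.8 kcal/mol lie eight of ten: this step lies inside that span. The barrier at B3LYP-D3(BJ)/def2-SVP with the class's median added came within 0.8 kcal/mol of the barrier at B3LYP-D3(BJ)/def2-TZVP in eight of ten or more of these steps: allow for as much on a next step of the class. For this step the sum is 13.5 kcal/mol and the barrier at B3LYP-D3(BJ)/def2-TZVP 13.0 kcal/mol: 0.5 kcal/mol apart, within the allowance; without the median added the miss is 0.5 kcal/mol; this step is itself among the 117 steps counted.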